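`CC[C:1]1=[C:4](C#N)[C@H:9]2O[C@@H:3]1[CH:8]=[CH:7]2`

The question is how high the barrier of this step is, and which choices stand behind the number quoted for it.

The reactant carries an ethyl group on C1 and a cyano group on C4, and a double bond joins these two carbons. C1 is bonded to C3 and C4 to C9. C3 and C9 each carry one hydrogen and are linked to each other through a ring oxygen. They are also linked through the two-carbon bridge of C8 and C7, which is drawn with a double bond. The step as drawn is `CC[C:1]1=[C:4](C#N)[C@H:9]2O[C@@H:3]1[CH:8]=[CH:7]2>>CC[c:1]1[c:4](C#N)[cH:9]o[cH:3]1.[CH:7]#[CH:8]`.

The step drawn here, read from left to right, is a retro-Diels-Alder loss of an alkyne from a 7-oxanorbornadiene to a furan.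

Two bonds break, C9-C7 and C3-C8. The bridge of C7 and C8 leaves as `C#C`, and the remaining atoms make up the furan `CCc1cocc1C#N`.

Four questions are open. How high does the saddle point stand above the reactant? From which point is that height counted? What happens to the number when other levels of theory are applied to the same geometries? What happens to it when a continuum solvent is added?

Any answer needs a convention for the energies: unless something else is named, an energy here is an electronic energy at ωB97M-V/def2-TZVP on geometries from B3LYP-D3(BJ)/def2-SVP in the gas phase, and a barrier is counted from the reactant at its lowest located minimum. For this saddle point the calculation finds a barrier of 43.2 kcal/mol in electronic energy above the reactant at its lowest located minimum at ωB97M-V/def2-TZVP//B3LYP-D3(BJ)/def2-SVP in the gas phase.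

Now the starting point of the count. The reactant is a single molecule, and its lowest minimum serves as one zero. The minimum at the reactant end of the path is a zero of its own. That second zero yields a barrier of 43.2 kcal/mol in electronic energy above the minimum at the reactant end of the path at ωB97M-V/def2-TZVP//B3LYP-D3(BJ)/def2-SVP in the gas phase.

Next comes the level of theory, with all structures left untouched. With the saddle point and the minima on both sides kept as optimised at B3LYP-D3(BJ)/def2-SVP, the barrier in electronic energy above the reactant at its lowest located minimum in the gas phase comes to 38.4 kcal/mol at B3LYP-D3(BJ)/def2-SVP, 41.0 kcal/mol at B3LYP/6-31G(d), 42.5 kcal/mol at M06-2X/6-31G(d), 39.7 kcal/mol at M06-2X/def2-TZVP and 43.2 kcal/mol at ωB97M-V/def2-TZVP.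

Each of these levels can also be set against the level of the geometries. The first comparison is this: going from B3LYP-D3(BJ)/def2-SVP to B3LYP/6-31G(d)//B3LYP-D3(BJ)/def2-SVP, in electronic energy in the gas phase, raises the barrier, counted from the reactant at its lowest located minimum, by 2.6 kcal/mol. The second is of the same kind: going from B3LYP-D3(BJ)/def2-SVP to M06-2X/6-31G(d)//B3LYP-D3(BJ)/def2-SVP, in electronic energy in the gas phase, raises the barrier, counted from the reactant at its lowest located minimum, by 4.1 kcal/mol. A third completes the set: going from B3LYP-D3(BJ)/def2-SVP to M06-2X/def2-TZVP//B3LYP-D3(BJ)/def2-SVP, in electronic energy in the gas phase, raises the barrier, counted from the reactant at its lowest located minimum, by 1.3 kcal/mol.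

Continuum solvents come last, and each solvent appears with two models. For the first solvent, going from the gas phase to a conductor-like polarizable continuum model of acetonitrile at B3LYP-D3(BJ)/def2-SVP, in electronic energy, moves the barrier, counted from the reactant at its lowest located minimum, by 0.6 kcal/mol, which counts as about the same. With the second model of that solvent, going from the gas phase to the SMD (solvation model based on density) continuum model of acetonitrile at B3LYP-D3(BJ)/def2-SVP, in electronic energy, raises the barrier, counted from the reactant at its lowest located minimum, by 1.9 kcal/mol. For the other solvent, going from the gas phase to a conductor-like polarizable continuum model of toluene at B3LYP-D3(BJ)/def2-SVP, in electronic energy, moves the barrier, counted from the reactant at its lowest located minimum, by 0.3 kcal/mol, which counts as about the same. Its second model completes the comparison: going from the gas phase to the SMD (solvation model based on density) continuum model of toluene at B3LYP-D3(BJ)/def2-SVP, in electronic energy, raises the barrier, counted from the reactant at its lowest located minimum, by 2.0 kcal/mol.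

What remains is where the step leads, from the bicyclic reactant to the furan and the departing two-carbon fragment.

The step has a reaction energy of 12.0 kcal/mol in electronic energy between the minima at the two ends of the path at B3LYP-D3(BJ)/def2-SVP in the gas phase.

The step shows a reaction energy of 14.6 kcal/mol in electronic energy between the minima at the two ends of the path at ωB97M-V/def2-TZVP//B3LYP-D3(BJ)/def2-SVP in the gas phase.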